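Let us start with what the drawing gives us. In `COC(=O)C[CH2:3][C:6](=O)[CH:9]=[N+:7]=[N-:4]` the carbonyl carbon C6 carries the chain through the methylene C3, and its other neighbour C9 holds one hydrogen and the diazo unit N7-N4. One further methylene links C3 to the methyl ester group. The products are the ketene `COC(=O)C[CH2:3][CH:9]=[C:6]=O` and `[N:7]#[N:4]`. We read three bond events off that pair of drawings, all in the same step: C3-C6 breaks, C3-C9 forms and C9-N7 breaks. Meanwhile C6-C9 rises to a double bond.

What would we say with only these structures on the board? The forecaster reasoned that this is a plain alkyl migration. It assumed that the ester group lay too remote to assist. The forecaster argued that C9-N7 would have to stretch a good way before C3 could bridge to C9. It thought that this stretching would be what the barrier pays for. For the balance of the step, the forecaster reasoned that the strong triple bond of free dinitrogen and the new ketene would outweigh the lost carbon-nitrogen bond. It expected the high-energy diazo compound to make the step clearly downhill.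

One convention first: energies are given in electronic energy at ωB97M-V/def2-TZVP//B3LYP-D3(BJ)/def2-SVP in the gas phase, unless something else is named, and a barrier is counted from the reactant at its lowest located minimum. For the saddle point of this step, the calculation arrives at a barrier of 33.4 kcal/mol in electronic energy above the reactant at its lowest located minimum at ωB97M-V/def2-TZVP//B3LYP-D3(BJ)/def2-SVP in the gas phase. The blind forecast of 30.0 kcal/mol for the barrier in electronic energy above the reactant at its lowest located minimum at ωB97M-V/def2-TZVP//B3LYP-D3(BJ)/def2-SVP in the gas phase lies 3.4 kcal/mol under the calculated value. Now the balance between the two ends of the step, where we find a -31.6 kcal/mol reaction energy in electronic energy between the separate, relaxed molecules of the two sides at ωB97M-V/def2-TZVP//B3LYP-D3(BJ)/def2-SVP in the gas phase. The blind forecast of -23.0 kcal/mol for the reaction energy in electronic energy between the separate, relaxed molecules of the two sides at ωB97M-V/def2-TZVP//B3LYP-D3(BJ)/def2-SVP in the gas phase lies 8.6 kcal/mol over the calculated value.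

Next we keep the geometries on the board and change only the method. With the saddle point and the minima on both sides kept as optimised at B3LYP-D3(BJ)/def2-SVP, the barrier in electronic energy above the reactant at its lowest located minimum in the gas phase comes to 43.5 kcal/mol at B3LYP-D3(BJ)/def2-SVP, 38.0 kcal/mol at B3LYP-D3(BJ)/def2-TZVP, 44.1 kcal/mol at ωB97X-D/def2-SVP and 33.4 kcal/mol at ωB97M-V/def2-TZVP. We can take two of these against the optimisation's own number, one at a time. In electronic energy in the gas phase, the change from B3LYP-D3(BJ)/def2-SVP to B3LYP-D3(BJ)/def2-TZVP//B3LYP-D3(BJ)/def2-SVP lowers the barrier, counted from the reactant at its lowest located minimum, by 5.5 kcal/mol. The second comparison is this: in electronic energy in the gas phase, the change from B3LYP-D3(BJ)/def2-SVP to ωB97X-D/def2-SVP//B3LYP-D3(BJ)/def2-SVP moves the barrier, counted from the reactant at its lowest located minimum, by 0.6 kcal/mol, which counts as about the same.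

Last come the continuum solvents, four treatments in all. Going from the gas phase to a conductor-like polarizable continuum model of acetonitrile at B3LYP-D3(BJ)/def2-SVP, in electronic energy, moves the barrier, counted from the reactant at its lowest located minimum, by 0.7 kcal/mol, which counts as about the same. The second treatment is the density-based one: going from the gas phase to the SMD (solvation model based on density) continuum model of acetonitrile at B3LYP-D3(BJ)/def2-SVP, in electronic energy, raises the barrier, counted from the reactant at its lowest located minimum, by 1.5 kcal/mol. Then we turn to the other solvent. Going from the gas phase to a conductor-like polarizable continuum model of toluene at B3LYP-D3(BJ)/def2-SVP, in electronic energy, moves the barrier, counted from the reactant at its lowest located minimum, by 0.3 kcal/mol, which counts as about the same. And to close the board, going from the gas phase to the SMD (solvation model based on density) continuum model of toluene at B3LYP-D3(BJ)/def2-SVP, in electronic energy, raises the barrier, counted from the reactant at its lowest located minimum, by 1.4 kcal/mol.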